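`CCO/[CH:8]=[CH:4]/[CH:1]=[CH:6]/COC[CH:9]=[CH2:2]`

Notes to self, structures before anything else. C8 carries the ethoxy group through its oxygen and sits at one end of the diene C8, C4, C1, C6. C4 and C1 bear only hydrogen. C6, at the other end, carries the tether: a methylene, the ether oxygen, a second methylene, and then C9. C9 is double-bonded to C2, and C2 is a bare methylene end. So diene and alkene belong to one molecule, three atoms apart. The whole step as drawn: `CCO/[CH:8]=[CH:4]/[CH:1]=[CH:6]/COC[CH:9]=[CH2:2]>>CCO[C@H:8]1[CH2:2][C@H:9]2COC[C@H:6]2[CH:1]=[CH:4]1`.

The step drawn here, read from left to right, is an intramolecular Diels-Alder reaction.

Reading across the arrow, C6-C9 and C8-C2 are the two bonds that form. C1-C4 rises to a double bond, and C6-C1, C4-C8 and C9-C2 each drop to a single bond. The drawn product has a six-membered carbon ring fused to a five-membered ring that holds the ether oxygen. Open for now: how high the climb goes, where its top lies on the path, and how the two new bonds share out the change.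

Ground rules before any number: unless something else is named, barriers are counted from the minimum at the reactant end of the path and given in electronic energy, in the gas phase, at B3LYP-D3(BJ)/def2-SVP. Also, the bond orders are of Wiberg's kind, in the IAO basis.

Now follow the path, watching the pairs C6, C9 and C8, C2. 27% of the way along the stretch of the path in which the bonds change, the electronic energy at B3LYP-D3(BJ)/def2-SVP in the gas phase lies 14.2 kcal/mol above the minimum at the reactant end of the path; C6-C9 measures 2.41 Å (bond order 0.15), C8-C2 measures 2.43 Å (0.15).

Where does the transition state lie? The transition state comes at 47% of the stretch of the path in which the bonds change. How high is that saddle point? The climb comes out as an 18.4 kcal/mol barrier above the minimum at the reactant end of the path, in electronic energy at B3LYP-D3(BJ)/def2-SVP in the gas phase. Beside that figure stands a 22.8 kcal/mol barrier above the minimum at the reactant end of the path, in electronic energy at ωB97M-V/def2-TZVP//B3LYP-D3(BJ)/def2-SVP in the gas phase.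

The two rings meet at C6-C9, and at the saddle point the ring fusion is cis.

How far have the forming bonds got at that point? The two forming bonds have made 37% of their change in bond order at the transition state, on average: by that measure (under 40% early, over 60% late) it is early; where it lies on the way, in per cent of the stretch, is another measure. Which of the two new bonds has come further there? At the transition state, C6-C9 and C8-C2 are about equally far along. And over the whole stretch, do C6-C9 and C8-C2 change together or one after the other? Along the path C6-C9 and C8-C2 change together.

Back to the same two pairs of atoms, C6, C9 and C8, C2, once more. 99% of the way along the stretch of the path in which the bonds change, the electronic energy at B3LYP-D3(BJ)/def2-SVP in the gas phase lies 19.3 kcal/mol below the minimum at the reactant end of the path; C6-C9 measures 1.64 Å (bond order 0.93), C8-C2 measures 1.66 Å (0.93).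

The point at 99% of that stretch is not the path's end: its energy stands 13.8 kcal/mol above the minimum at the product end of the path. For the whole step the calculation gives a reaction energy of -33.1 kcal/mol between the minima at the two ends of the path, in electronic energy at B3LYP-D3(BJ)/def2-SVP in the gas phase.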